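How high is the barrier of the step `C[N:8]=[N+:4]=[N-:9].C[C:6](C1CC1)=[CH2:1]>>C[N:8]1[N:4]=[N:9][C@:6](C)(C2CC2)[CH2:1]1`, and how does the number depend on the kind of energy and on the starting point of the count?

In `C[N:8]=[N+:4]=[N-:9]` a methyl group sits on N8, at one end of the chain N8, N4, N9, and N9 at the other end carries no group. In `C[C:6](C1CC1)=[CH2:1]` C6 bears a methyl group and a cyclopropyl group, while C1 is a methylene end. Two bonds form, N8-C1 and N9-C6. C1-C6 and N8-N4 each drop to a single bond. A ring of five atoms closes in `C[N:8]1[N:4]=[N:9][C@:6](C)(C2CC2)[CH2:1]1`.

The step drawn here, read from left to right, is a 1,3-dipolar cycloaddition of an azide to an alkene.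

The forecaster reasoned that the weak donors on C6 and the single methyl group on N8 offered no strong pairing of frontier orbitals. It expected a barrier of the size normal for an azide adding to a plain alkene. The forecaster thought that C6 becoming quaternary should raise the barrier above that of a bare terminal alkene. It also expected the loss of conjugation between the cyclopropyl ring and the double bond to add to that. The forecaster judged that trading a carbon-carbon pi bond and the azide pi system for two new sigma bonds should release energy. It expected the nitrogen-rich ring and the quaternary carbon at C6 to cost some of that gain.

Now to the numbers: unless something else is named, an energy here is an electronic energy at ωB97M-V/def2-TZVP on geometries from B3LYP-D3(BJ)/def2-SVP in the gas phase and a barrier is counted from the separated molecules. The calculation gives a barrier of 21.4 kcal/mol above the separated molecules, in electronic energy at ωB97M-V/def2-TZVP//B3LYP-D3(BJ)/def2-SVP in the gas phase. On the height of this saddle point, the blind forecast of 23.0 kcal/mol for the barrier in electronic energy above the separated molecules at ωB97M-V/def2-TZVP//B3LYP-D3(BJ)/def2-SVP in the gas phase turned out 1.6 kcal/mol too high, which counts as a hit.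

The same saddle point can be quoted in other kinds of energy. Next comes a barrier of 22.4 kcal/mol above the separated molecules, in electronic energy with zero-point energy at ωB97M-V/def2-TZVP//B3LYP-D3(BJ)/def2-SVP in the gas phase. The series goes on with a barrier of 21.8 kcal/mol above the separated molecules, in enthalpy at ωB97M-V/def2-TZVP//B3LYP-D3(BJ)/def2-SVP in the gas phase. The first free energy of the series is a barrier of 34.8 kcal/mol above the separated molecules, in free energy (harmonic, 1 atm) at ωB97M-V/def2-TZVP//B3LYP-D3(BJ)/def2-SVP in the gas phase. A separate treatment of the low modes brings a barrier of 35.2 kcal/mol above the separated molecules, in free energy (low modes after Grimme, 1 atm) at ωB97M-V/def2-TZVP//B3LYP-D3(BJ)/def2-SVP in the gas phase.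

A standard state of a free energy for dissolved molecules is the reference concentration at which every species is counted, a molar solution in place of a gas at atmospheric pressure. On that footing the value is a barrier of 33.3 kcal/mol above the separated molecules, in free energy (low modes after Grimme, 1 M) at ωB97M-V/def2-TZVP//B3LYP-D3(BJ)/def2-SVP in the gas phase. Its harmonic counterpart is a barrier of 32.9 kcal/mol above the separated molecules, in free energy (harmonic, 1 M) at ωB97M-V/def2-TZVP//B3LYP-D3(BJ)/def2-SVP in the gas phase.

All of these start from the separated molecules. The two partners also form a complex at the reactant end of the path, and that minimum is a starting point of its own. From there the calculation has a barrier of 25.1 kcal/mol above the complex of the two partners, in electronic energy at ωB97M-V/def2-TZVP//B3LYP-D3(BJ)/def2-SVP in the gas phase. The same start yields a barrier of 27.1 kcal/mol above the complex of the two partners, in free energy (low modes after Grimme, 1 M) at ωB97M-V/def2-TZVP//B3LYP-D3(BJ)/def2-SVP in the gas phase.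

What remains is where the step leads. The step has a reaction energy that comes to -33.2 kcal/mol between the separate, relaxed molecules of the two sides, in electronic energy at ωB97M-V/def2-TZVP//B3LYP-D3(BJ)/def2-SVP in the gas phase. The path shows a reaction energy that comes to -28.2 kcal/mol between the minima at the two ends of the path, in electronic energy at ωB97M-V/def2-TZVP//B3LYP-D3(BJ)/def2-SVP in the gas phase. The path also shows a reaction energy that comes to -22.8 kcal/mol between the minima at the two ends of the path, in electronic energy at B3LYP-D3(BJ)/def2-SVP in the gas phase. The blind forecast of -21.0 kcal/mol for the reaction energy in electronic energy between the separate, relaxed molecules of the two sides at ωB97M-V/def2-TZVP//B3LYP-D3(BJ)/def2-SVP in the gas phase turned out 12.2 kcal/mol too high.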